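Which bonds have to be made and broken in `C[Si](C)(C)C[C:6]#[C:5][C@H:9](C)[O:4][S:8]C>>C[Si](C)(C)C[C:6]([S@:8](C)=[O:4])=[C:5]=[CH:9]C`, and what does each side of the step consist of?

The step drawn here, read from left to right, is a [2,3]-sigmatropic rearrangement of a propargylic sulfenate to an allenyl sulfoxide.

C6-S8 has to be made and C9-O4 has to be broken. On the left stands the propargylic sulfenate, an open chain with no ring. S8 carries a methyl group and is singly bonded to O4, and O4 is bonded to C9. C9 is a stereocentre that bears a methyl group and a hydrogen, and it is bonded to C5. C5 and C6 are the two ends of the triple bond. C6 carries a methylene group, and that methylene group is bonded to the silicon of a trimethylsilyl group. On the right stands the allenyl sulfoxide, again an open chain. Its allene runs through C9, C5 and C6: C5-C9 is one double bond, and C6-C5 is the other. S8 sits on C6 as the sulfur of the sulfoxide, O4-S8 is drawn as a double bond, and the sulfur is drawn as a stereocentre. The drawing marks no stereochemistry on the allene. S8, O4, C9, C5 and C6 are the reacting atoms, and at the transition state they form a ring of five.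

A reaction energy is the difference between the reactant and the product, each at its lowest located minimum; the energies are electronic, in the gas phase; both levels are run on one set of geometries, from B3LYP-D3(BJ)/def2-SVP. This step's reaction energy is 6.6 kcal/mol at B3LYP-D3(BJ)/def2-SVP and -4.8 kcal/mol at B3LYP-D3(BJ)/def2-TZVP: the reaction energy shifts by -11.4 kcal/mol; so the reaction energy changes sign with the level. Within the class, over 89 counted steps, the shift has a median of -11.8 kcal/mol, eight of ten from -12.8 kcal/mol to -11.3 kcal/mol; among those counted, this step lies inside that span. As to a further step of the class, the estimate of the reaction energy at B3LYP-D3(BJ)/def2-TZVP is the value at B3LYP-D3(BJ)/def2-SVP less 11.8 kcal/mol, allowing 1.0 kcal/mol, as far as that span reaches from the median; the margin tells how well the one level can stand in for the other in this class, not how accurate either is. For this step the rule yields 6.6 kcal/mol less 11.8 kcal/mol, that is -5.2 kcal/mol; the calculation at B3LYP-D3(BJ)/def2-TZVP has -4.8 kcal/mol, 0.4 kcal/mol away, inside the margin.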